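How far can the median of a class stand in for one of its members? A single cycloaddition gives a way to ask.

The starting materials are `C[C:1](C)=[C:7]=O`, a ketene with two methyl groups on C1, and `O=[C:2]=[O:5]`, carbon dioxide. The product is `C[C:1]1(C)[C:2](=O)[O:5][C:7]1=O`. Reading the drawings, C1 of the ketene becomes joined to C2, the carbon of carbon dioxide. The oxygen O5 becomes joined to C7, the central carbon of the ketene. Two bonds form: C1-C2 forms and C7-O5 forms. C1-C7 drops to a single bond. C2-O5 drops to a single bond too. C1 and C7 were already neighbours, and so were C2 and O5, so a ring closes. As drawn, the product ring has four atoms, three carbons and one oxygen, and both ring carbons next to the oxygen carry an outside oxygen of their own. At the transition state the reacting atoms C1, C2, O5 and C7 form a ring of four atoms.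

How high is the climb to that saddle point? A word on conventions is needed here: the level is ωB97M-V/def2-TZVP//B3LYP-D3(BJ)/def2-SVP in the gas phase and the energies are given in electronic energy, unless something else is named; a barrier is counted from the complex of the two partners. For this pair the calculation finds a barrier of 30.0 kcal/mol in electronic energy above the complex of the two partners at ωB97M-V/def2-TZVP//B3LYP-D3(BJ)/def2-SVP in the gas phase. What comes back once the ring is closed? The path ends with a reaction energy of -3.6 kcal/mol in electronic energy between the minima at the two ends of the path at ωB97M-V/def2-TZVP//B3LYP-D3(BJ)/def2-SVP in the gas phase.

Now the class. By what do its members belong in one group?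

The members of the class share this much: C1-C2 and C7-O5 form, and C1-C7 and C2-O5 change their bond order, from two reactant molecules, in the RGD1 data set, computed anew at B3LYP-D3(BJ)/def2-SVP. Nothing else is shared by rule. The numbers of the class are counted over 40 of the reactions of this class from the RGD1 data set that we have computed anew, each with a path of our own that joins its two ends.

Counted over those reactions, the anchor is a median barrier of the class of 58.0 kcal/mol in electronic energy above the complex of the two partners. What does the card say for this ketene and carbon dioxide when their own result is kept out of the count? Here the class card's estimate of 58.7 kcal/mol for the barrier in electronic energy above the complex of the two partners at ωB97M-V/def2-TZVP//B3LYP-D3(BJ)/def2-SVP in the gas phase, made without this reaction, came out 28.7 kcal/mol too high. How good is the card at this game across its own list? The test returns a mean absolute error of 12.3 kcal/mol for the card's own estimate of the barrier in electronic energy (the median of the other members), each member left out in turn, and for 5% of the members the left-out estimate lies within two kcal/mol of the calculated barrier.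

The lengths are left. Where do the two new bonds stand at the saddle points of the class? The carbon-carbon bond shows a median C1-C2 length of 1.84 Å at the transition states of the class, between a 10th-percentile C1-C2 length of 1.68 Å and a 90th-percentile C1-C2 length of 2.07 Å. The carbon-oxygen bond shows a median C7-O5 length of 2.13 Å. The optimised saddle point of this reaction has lengths of 1.72 Å for C1-C2 and 2.22 Å for C7-O5 at the transition state. For the carbon-carbon bond, the class card's estimate of 1.85 Å for C1-C2 at the transition state, made without this reaction, came out 0.13 Å too long. For the carbon-oxygen bond, the class card's estimate of 2.12 Å for C7-O5 at the transition state, made without this reaction, came out 0.10 Å too short.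

Which of the two new bonds has come further at that point? For the wording, by bond order is meant the Wiberg bond order in the IAO basis, at B3LYP-D3(BJ)/def2-SVP. By that measure, at the transition state, C7-O5 is less advanced than C1-C2, and the transition state is central.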